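As drawn, `O=C1CC[N+:8](=[CH2:3])[N-:4]1.C[C:6](C)=[N:7]CC#N>>C[C:6]1(C)[N:4]2C(=O)CC[N:8]2[CH2:3][N:7]1CC#N` places a carbonyl group on N4, two methyl groups on C6 and a cyanomethyl group on N7, while C3 is a methylene end on N8. The step drawn here, read from left to right, is a 1,3-dipolar cycloaddition of an azomethine imine to an imine. Partner A is `[CH2:3]=[N+:8]1CCC(=O)[N-:4]1`, which bears C3, N4 and N8, and partner B is `C[C:6](C)=[N:7]CC#N`, which bears C6 and N7. The ring of partner A has five atoms. Its two ring methylene groups link the carbonyl carbon to N8. Partner B carries its cyano group one carbon away from N7, and C6 bears no hydrogen.

Two bonds have to form, C3-N7 and N4-C6. C3-N8 drops to a single bond, and N7-C6 drops to a single bond. What, then, does the saddle point look like, and how do its two new contacts stand against their final lengths? The optimised saddle point is endo, and it has 1.93 Å for C3-N7 and 2.21 Å for N4-C6 at the transition state. The path ends with C3-N7 measuring 1.47 Å at the product end of the path and N4-C6 measuring 1.46 Å.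

By bond order is meant the Wiberg bond order in the IAO basis, by charge the IAO charge, at B3LYP-D3(BJ)/def2-SVP. How far has each bond come at the saddle point? The optimised structure has C3-N7 with a bond order of 0.47 at the transition state and N4-C6 with a bond order of 0.29, and the two bonds drawn double stand at C3-N8 with a bond order of 1.36 and N7-C6 with a bond order of 1.45. In terms of progress, C3-N7 has made 47% of its change in bond order, and N4-C6 has made 31% of its change in bond order. On average the two forming bonds stand at 39% of their change in bond order, and the transition state is early. As for the course of the path, along the path the bonds change in one stage.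

Which partner gives electrons? At the saddle point, partner B has given up 0.04 e of charge at the transition state, and partner A has taken up 0.04 e of charge at the transition state. Do the frontier orbitals single out one direction? For the two pairings, the gap from the HOMO of partner A to the LUMO of partner B at B3LYP-D3(BJ)/def2-SVP, 5.6 eV, and the gap from the HOMO of partner B to the LUMO of partner A at B3LYP-D3(BJ)/def2-SVP, 5.4 eV, are about the same.

The level is B3LYP-D3(BJ)/def2-TZVP//B3LYP-D3(BJ)/def2-SVP in the gas phase, the energies are given in electronic energy and a barrier is counted from the separated molecules, unless something else is named. What does it cost to bend each partner into its shape at the saddle point? In the calculation, the electronic distortion energy of partner B at B3LYP-D3(BJ)/def2-SVP in the gas phase, 9.1 kcal/mol, is smaller than that of partner A, 16.2 kcal/mol. The two bent partners then meet with an electronic interaction energy of -24.5 kcal/mol between the two distorted partners at the transition state at B3LYP-D3(BJ)/def2-SVP in the gas phase. How high is the barrier? The computed climb is a barrier that comes to 8.4 kcal/mol above the separated molecules, in electronic energy at B3LYP-D3(BJ)/def2-TZVP//B3LYP-D3(BJ)/def2-SVP in the gas phase. And how does that height depend on the functional and basis set? Across four methods, the barrier in electronic energy above the separated molecules in the gas phase, always with the saddle point and the minima on both sides as optimised at B3LYP-D3(BJ)/def2-SVP, comes to 14.0 kcal/mol at B3LYP/6-31G(d), 5.1 kcal/mol at M06-2X/6-311+G(d,p), 6.4 kcal/mol at ωB97X-D/6-311+G(d,p) and 8.4 kcal/mol at B3LYP-D3(BJ)/def2-TZVP. Where does the step end? The product lies at a reaction energy that comes to -21.5 kcal/mol between the separate, relaxed molecules of the two sides, in electronic energy at B3LYP-D3(BJ)/def2-TZVP//B3LYP-D3(BJ)/def2-SVP in the gas phase. For steps of this kind the more reliable ωB97M-V/def2-TZVP puts the reaction energy about 11 kcal/mol lower than B3LYP-D3(BJ)/def2-TZVP does, which would make it about -32 kcal/mol for this step.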